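Which groups sit on the reacting atoms can be read off the step as drawn, `COC(=O)[c:8]1[n:9][n:3][cH:11][n:5][n:4]1.CC[C:1]#[CH:2]>>CC[C:1]1=[CH:2][C@:8]2(C(=O)OC)[N:9]=[N:3][C@H:11]1[N:5]=[N:4]2`. In the ring of `COC(=O)[c:8]1[n:9][n:3][cH:11][n:5][n:4]1`, C8 bears the methyl ester group and C11 a hydrogen, and each of these carbons has nitrogen on both sides: N4 and N9 at C8, N3 and N5 at C11. In `[CH:2]#[C:1]CC`, C1 bears the ethyl group and C2 a hydrogen. Two bonds form, C8-C2 and C11-C1. C8-N4, C8-N9, N5-C11 and N3-C11 drop to single bonds, N4-N5 and N9-N3 rise to double bonds, and C2-C1 is drawn as a double bond on the product side. C8 and C11 thereby become the two bridgeheads, joined by three bridges: C2-C1, N9-N3 and N4-N5. As drawn, from left to right, this step is a Diels-Alder reaction of an azine with an alkyne.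

The forecaster reasoned that the ring would act as the diene and would take electron density from the triple bond. The forecaster expected both new bonds to form in a single transition state, with no intermediate on the path. It mistakenly reasoned that the ester group would make C8 the most electrophilic carbon of the ring, whereas such an acceptor makes the far carbon, C11, the more electrophilic one. It argued that the alkyl chain on C1 would leave C2 the more nucleophilic end of the alkyne. On the forecaster's reasoning, C8-C2 should therefore develop first along the path, and C11-C1 should lag behind it. The forecaster judged that weak activation of the alkyne by its alkyl chain would leave the reaction accessible but not fast. The forecaster concluded that the transition state would sit around the middle of the path.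

Throughout what comes next, energies are given in electronic energy at B3LYP-D3(BJ)/def2-SVP in the gas phase and a barrier is counted from the complex of the two partners, unless something else is named. Bond orders are Wiberg bond orders in the IAO basis and charges are IAO charges. The bonds to watch are C8-C2 and C11-C1: the point at 26% of the stretch of the path in which the bonds change has an electronic energy at B3LYP-D3(BJ)/def2-SVP in the gas phase of 16.3 kcal/mol above the complex of the two partners, with 2.35 Å for C8-C2 (bond order 0.15), 2.44 Å for C11-C1 (0.13).

Where does the transition state lie? The transition state comes at 44% of the stretch of the path in which the bonds change. The blind forecast that the transition state would be central does not hold: early or late is judged here by the bond orders: on average the two forming bonds have come 30% of their way at the transition state (early under 40%, late over 60%), which makes it early; the place on the way, in per cent of the stretch, is a second measure.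

How high is the climb? The calculation gives a barrier that comes to 20.5 kcal/mol above the complex of the two partners, in electronic energy at ωB97M-V/def2-TZVP//B3LYP-D3(BJ)/def2-SVP in the gas phase. Next to it stands a barrier that comes to 19.1 kcal/mol above the complex of the two partners, in electronic energy at B3LYP-D3(BJ)/def2-SVP in the gas phase. The blind forecast of 21.0 kcal/mol for the barrier in electronic energy above the complex of the two partners at B3LYP-D3(BJ)/def2-SVP in the gas phase was 1.9 kcal/mol too high, which counts as a hit.

Do the two new bonds change together or one after the other? The blind forecast that C8-C2 would change before C11-C1 along the path does not hold: along the path C8-C2 and C11-C1 change together.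

C8-C2 and C11-C1 come up once more beyond the saddle point: the point at 50% of the stretch of the path in which the bonds change has an electronic energy at B3LYP-D3(BJ)/def2-SVP in the gas phase of 18.5 kcal/mol above the complex of the two partners, with 2.08 Å for C8-C2 (bond order 0.42), 2.16 Å for C11-C1 (0.37). From the point at 50% of that stretch the energy has 54.0 kcal/mol yet to fall to the minimum at the product end of the path. The whole step has a -35.5 kcal/mol reaction energy between the minima at the two ends of the path, in electronic energy at B3LYP-D3(BJ)/def2-SVP in the gas phase. The blind forecast that the path would run in one stage holds: the path has a single stage.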